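How far along its path does the saddle point of this step lie, and where does that put it among steps of its kind?

Let us start at the reactant end of the path, before any bond has started to change, with the reaction as drawn: `CN(C)C(=O)[CH:2]=[N+:4]=[N-:1].C[C:5]#[C:9]Br>>CN(C)C(=O)[C@H:2]1[N:4]=[N:1][C:9](Br)=[C:5]1C`. As drawn, from left to right, this step is a 1,3-dipolar cycloaddition of a diazo compound to an alkyne.

At that end there are two molecules. In one of them, C2 is a carbon that bears one hydrogen and a dimethylamide group, to which it is joined through the carbonyl carbon. C2 is double-bonded to N4, which carries a formal positive charge, and N4 is double-bonded to the end nitrogen N1, which carries a formal negative charge. Neither N4 nor N1 bears any substituent. The other molecule is an alkyne: a triple bond joins C5 and C9, C5 carries a methyl group, and C9 carries a bromine atom.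

Now read across the arrow. Two new bonds are needed: C2-C5 forms, and N1-C9 forms. Each end of the chain C2, N4, N1 takes one end of the triple bond: the carbon with the methyl group goes to the carbon end of the chain, and the carbon with the bromine goes to the nitrogen end. No bond is drawn as breaking. C2-N4 drops to a single bond. The triple bond C5-C9 is drawn as a double bond in the product.

The product `C[C:5]1=[C:9](Br)[N:1]=[N:4][C@@H:2]1C(=O)N(C)C` is a neutral ring of five atoms, in the order C2, N4, N1, C9, C5. C2 now has four neighbours: its hydrogen, the carbonyl carbon of the dimethylamide group, N4 and C5. It is drawn with one definite configuration. On the ring, the dimethylamide group on C2 stands next to the methyl group on C5, and the bromine on C9 stands next to N1.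

Between these two ends lies the saddle point. In the calculation, the reacting atoms form a ring of five atoms there, and the amide carbonyl group is s-trans to the C2-N4 bond.

Energies are electronic, at B3LYP-D3(BJ)/def2-SVP in the gas phase, counted from the complex of the two partners; how far a bond has come means the share made of its change in Wiberg bond order between the path's two ends.

The barrier comes to 24.3 kcal/mol, the reaction energy to -44.4 kcal/mol.

The saddle point in numbers: C2-C5 2.35 Å (bond order 0.26) and N1-C9 2.23 Å (bond order 0.27).

There the two forming bonds have come 25% of their way on the mean; in its class, 233 steps computed alike, the median is 27% and eight of ten lie between 23% and 30%: this step lies inside that span.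

These steps split at their median reaction energy, -44.0 kcal/mol: the more downhill half has its saddle points at a median of 25%, the other half at 28%: in this class the bonds have come less far at the saddle points of the more downhill steps; this step is of the more downhill half.

Three classes computed alike, in the order of their median reaction energies, each with that median and with the median of how far the bonds have come at its saddle points: this step's class, 233 steps: -44.0 kcal/mol, 27%; a ring closure of an alpha-diazoimine to a 1,2,3-triazole, 54 steps: -22.4 kcal/mol, 20%; a 1,3-dipolar cycloaddition of nitrous oxide to an alkene, 71 steps: +0.9 kcal/mol, 42%.

A next step of this step's class has 4 points to allow for around the class's median: eight of ten or more of its steps keep within that; less far the more downhill that next step is. At the more reliable ωB97M-V/def2-TZVP the median reaction energy for the 1,3-dipolar cycloaddition of nitrous oxide to an alkene would be about -5 kcal/mol in place of +0.9 kcal/mol, so over half of the steps counted for it are downhill, not uphill.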